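Look with me at the reactant, `C[C:5](C)([CH:4]=[O:2])[CH:6](O)[NH2:7]`, and read what sits around the reacting atoms. C5 is a quaternary carbon: it bears two methyl groups, the aldehyde carbon C4 with its oxygen O2, and the carbon C6. C6 in turn bears a hydroxyl group and the amino nitrogen N7, and N7 holds the hydrogen H7.

What has to happen to reach `C[C:5](C)=[CH:4][OH:2]` and `[H]/[N:7]=[CH:6]\O`? Go through the bonds one by one. N7-H7 breaks. O2-H7 forms, so the hydrogen ends up on the former aldehyde oxygen. C5-C6 breaks, and that cuts the molecule into two fragments. On the nitrogen side, C6-N7 rises to a double bond. On the other side, C5-C4 rises to a double bond, while C4-O2 drops to a single bond. You are left with an enol that keeps both methyl groups on C5, and with a fragment that keeps the hydroxyl group on C6.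

How are these atoms arranged at the saddle point? Count them: H7, O2, C4, C5, C6, N7. At the saddle point the reacting atoms form a ring of six atoms.

Now for the energies, and here a convention is needed: unless something else is named, an energy here is an electronic energy at B3LYP-D3(BJ)/def2-SVP in the gas phase, and a barrier is counted from the minimum at the reactant end of the path. The saddle point and the minima on both sides were optimised at B3LYP-D3(BJ)/def2-SVP; each of the other levels is a single point on those structures. Two questions are open. What does going to each of the other levels do to the barrier of this step? And how high is the barrier at each of them?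

Take the shifts to begin with, one level at a time. Start with the level whose name differs from the geometry's own in the dispersion term alone: set against B3LYP-D3(BJ)/def2-SVP, B3LYP/def2-SVP//B3LYP-D3(BJ)/def2-SVP moves the barrier, counted from the minimum at the reactant end of the path, by 0.1 kcal/mol, which counts as about the same, both in electronic energy in the gas phase. Next in line is this one: set against B3LYP-D3(BJ)/def2-SVP, M06-2X/def2-TZVP//B3LYP-D3(BJ)/def2-SVP raises the barrier, counted from the minimum at the reactant end of the path, by 8.0 kcal/mol, both in electronic energy in the gas phase. For the remaining level, set against B3LYP-D3(BJ)/def2-SVP, ωB97M-V/def2-TZVP//B3LYP-D3(BJ)/def2-SVP raises the barrier, counted from the minimum at the reactant end of the path, by 9.5 kcal/mol, both in electronic energy in the gas phase.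

And the barriers themselves, in the same order? As computed for this saddle point, keeping the structures of the saddle point and of the minima on both sides as B3LYP-D3(BJ)/def2-SVP gave them, the barrier in electronic energy above the minimum at the reactant end of the path in the gas phase is 31.6 kcal/mol at B3LYP-D3(BJ)/def2-SVP, 31.5 kcal/mol at B3LYP/def2-SVP, 39.6 kcal/mol at M06-2X/def2-TZVP and 41.1 kcal/mol at ωB97M-V/def2-TZVP.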